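Every bond stays in place across this step, and neither ring system gains or loses an atom, as the one drawing for both ends lets you see: `c1c2[c:8]([c:5]([cH:10]cc2)-[c:4]2[c:7](c3ccccc3n(O)[c:6]2=[O:3])[OH:1])[cH:2]cc1`. On one side you have a quinolone core, in which a nitrogen ring is fused to a benzene ring and the ring nitrogen carries a hydroxy group. On the other side you have a naphthalene, joined through C5 to C4 of that core.

A neural network potential named OrbMol v2 yielded both energies and geometries.

What moves? The naphthalene turns about the single bond C5-C4, while the quinolone stays as the reference frame.

What happens here is a turn around the bond between two aromatic rings, through the plane.

Which atoms flank that bond? Next to the axis, C10 bears a hydrogen, C8 belongs to a fused ring, C6 bears a carbonyl oxygen and C7 bears a hydroxy group. The drawing gives you these neighbours, but it leaves the path and its price open.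

Which atoms have to get by each other? Going through the plane brings C8 past C6 and C10 past C7. How far do the ring planes travel on this path? At the saddle point the angle between the two ring planes comes to 12°; it is about 70° in the form it leaves and about 70° in the form it reaches.

The potential was built to copy ωB97M-V with def2-TZVPD.

How near do the hydrogens come to the oxygens? At the saddle point, where C8 meets C6, H2···O3 is down to 1.96 Å. Where C10 passes C7, H10···O1 closes to 2.01 Å in the transition state. And what happens at the axis itself? At the transition state C5-C4 reads 1.51 Å; it is 1.49 Å in the form it leaves and 1.49 Å in the form it reaches. The angle C5-C4-C6 passes from 118° through 125° at the transition state to 118°.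

Now, what does the passage cost you?

Values are gas-phase electronic energy, measured from the starting minimum, save where noted.

The passage requires a 25.3 kcal/mol barrier in electronic energy.

The barrier comes from a single starting conformer.

Add the thermal terms, and the same step carries a free energy barrier of 26.7 kcal/mol at 298 K (low modes treated after Grimme).

How do the two ends compare? The end minus the start is 0.1 kcal/mol in electronic energy, too little to call one the lower. The free energy of the step at 298 K comes to 0.1 kcal/mol.

Only this passage was computed, not the one that brings C8 past C7.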